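`F/[CH:8]=[CH:7]/[CH:6]=[CH2:4].COC(=O)[C:9](Br)=[CH2:1]`

Student: How high is the barrier for this cycloaddition, and how does the answer depend on the level that I quote?

Tutor: Start with the bonds. Two new bonds have to be made: C4-C1 forms and C8-C9 forms. You can read the remaining changes off the drawn structures. In the diene `F/[CH:8]=[CH:7]/[CH:6]=[CH2:4]`, C4-C6 drops to a single bond and C7-C8 drops to a single bond, while C6-C7 rises to a double bond. In the alkene `COC(=O)[C:9](Br)=[CH2:1]`, C1-C9 drops to a single bond. C9 carries the bromine and the ester group, and C8 carries the fluorine, so in the product `COC(=O)[C@:9]1(Br)[C@@H:8](F)[CH:7]=[CH:6][CH2:4][CH2:1]1` these two substituted carbons are neighbours in a cyclohexene ring.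

At the saddle point the reacting atoms form a ring of six atoms; the diene is s-cis and the approach is exo. This saddle point and the minima on both sides were optimised at B3LYP-D3(BJ)/def2-SVP in the gas phase. Every other level is a single point on those same structures.

Now the questions. How high is the climb at the geometry's own level? What do the other levels give for it? And how does the reaction energy come out at each?

A convention comes before any number: energies are given in electronic energy at B3LYP-D3(BJ)/def2-SVP in the gas phase, unless something else is named, and a barrier is counted from the separated molecules. At the geometry's own level, the calculation finds a barrier of 9.1 kcal/mol in electronic energy above the separated molecules at B3LYP-D3(BJ)/def2-SVP in the gas phase. The product side comes out with a reaction energy of -47.8 kcal/mol in electronic energy between the separate, relaxed molecules of the two sides at B3LYP-D3(BJ)/def2-SVP in the gas phase.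

Take the next level in turn. A single point there yields a barrier of 15.4 kcal/mol in electronic energy above the separated molecules at M06-2X/def2-TZVP//B3LYP-D3(BJ)/def2-SVP in the gas phase. As for the shift, set against B3LYP-D3(BJ)/def2-SVP, M06-2X/def2-TZVP//B3LYP-D3(BJ)/def2-SVP raises the barrier, counted from the separated molecules, by 6.3 kcal/mol, both in electronic energy in the gas phase. Beside it stands a reaction energy of -46.4 kcal/mol in electronic energy between the separate, relaxed molecules of the two sides at M06-2X/def2-TZVP//B3LYP-D3(BJ)/def2-SVP in the gas phase.

Then the third level. Here the computed result is a barrier of 17.4 kcal/mol in electronic energy above the separated molecules at ωB97X-D/def2-TZVP//B3LYP-D3(BJ)/def2-SVP in the gas phase. The product side has a reaction energy of -46.0 kcal/mol in electronic energy between the separate, relaxed molecules of the two sides at ωB97X-D/def2-TZVP//B3LYP-D3(BJ)/def2-SVP in the gas phase. For the barrier, set against B3LYP-D3(BJ)/def2-SVP, ωB97X-D/def2-TZVP//B3LYP-D3(BJ)/def2-SVP raises the barrier, counted from the separated molecules, by 8.3 kcal/mol, both in electronic energy in the gas phase.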